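Where along its path does the saddle point of this step lie, how does that go with the reaction energy, and does this step stand with its class? At the reactant end of the path, before any bond has started to change, all the atoms of the step sit in one molecule. The reaction as drawn is `CC[C@@:5]1(c2ccccc2OC)[CH2:2][C:8](=O)[O:3]1>>CC[C:5](c1ccccc1OC)=[O:3].O=[C:8]=[CH2:2]`. The step drawn here, read from left to right, is a [2+2] cycloreversion of a beta-lactone to a ketene and a carbonyl compound. The reactant is the beta-lactone `CC[C@@:5]1(c2ccccc2OC)[CH2:2][C:8](=O)[O:3]1`, and its lactone ring has four members. Going round that ring one meets C5, C2, C8 and O3, and O3 is joined back to C5. C5 has no hydrogen: besides its two ring bonds it carries an ethyl group and a phenyl ring, and it is drawn as a stereocentre. The phenyl ring bears a methoxy group on the ring carbon next to the one bound to C5. C2 is a plain methylene, with two hydrogens and no other group. C8 is the carbonyl carbon of the lactone and carries the exocyclic oxygen. O3 is the ring oxygen, bonded to C8 and to C5. No atom carries a formal charge on either side of the reaction. The ring comes apart across two opposite sides. Two bonds break: C2-C5 and O3-C8. C2-C8 rises to a double bond. C5-O3 rises to a double bond. The fragment holding C5 and O3 leaves as the carbonyl compound `CC[C:5](=[O:3])c1ccccc1OC`, with O3 as its carbonyl oxygen and with the ethyl group and the substituted phenyl ring still on C5. With its double bond to O3, C5 has three neighbours and is no stereocentre. The fragment holding C2 and C8 leaves as the ketene `[CH2:2]=[C:8]=O`. C2 is its methylene end, and C8 is its central carbon, double-bonded to C2 and to the oxygen it carried in the lactone. The methoxy group, the ethyl group and the phenyl ring are drawn the same on both sides of the reaction. How far a bond has come means the share that it has made of its change in Wiberg bond order between the path's two ends; energies are electronic, at B3LYP-D3(BJ)/def2-SVP, in the gas phase, counted from the minimum at the reactant end of the path. 48.5 kcal/mol is the barrier, +23.4 kcal/mol the reaction energy. The saddle point in numbers: C2-C5 2.45 Å (bond order 0.28) and O3-C8 1.57 Å (bond order 0.65). The 143 steps of its class, computed alike, have a median of 62% for how far the two breaking bonds have come at the saddle point, and eight of ten lie between 55% and 68%; here it is 54% on the mean: this step lies at the lower edge of that span, within a point of its end. Of these steps the half with a reaction energy of +25.4 kcal/mol or under has its saddle points at a median of 57%, the other half at 65%: in this class the bonds have come less far at the saddle points of the less uphill steps; this step is of the less uphill half. Beside two other classes computed alike, from the most downhill on, each with its median reaction energy and the median of how far the bonds have come at its saddle points: a diimide reduction of an alkene, 222 steps: -71.4 kcal/mol, 21%; a hetero-Diels-Alder reaction of a diene with a heterodienophile, 614 steps: -15.4 kcal/mol, 43%; this step's class, 143 steps: +25.4 kcal/mol, 62%. A next step of this step's class has 7 points to allow for around the class's median: eight of ten or more of its steps keep within that; less far the less uphill that next step is. On the same geometries the more reliable ωB97M-V/def2-TZVP gives this step a barrier of 56.2 kcal/mol.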